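The question is how high the barrier of the step `O=[C:2]=[CH:7]Cl.C1CCC(C[CH:9]=[O:6])C1>>O=[C:2]1[C@@H:7](Cl)[C@H:9](CC2CCCC2)[O:6]1` comes out at each level of theory, and how far those numbers differ from level to level while the structures stay as they are.

In `O=[C:2]=[CH:7]Cl`, C7 carries the chlorine atom and one hydrogen and is doubly bonded to C2, and C2 is doubly bonded to its own oxygen atom. In `[O:6]=[CH:9]CC1CCCC1`, C9 is the aldehyde carbon: it carries one hydrogen, is doubly bonded to O6, and is joined to a methylene group that leads to the cyclopentyl ring. Two bonds form, C7-C9 and C2-O6. C7-C2 drops to a single bond, and C9-O6 drops to a single bond. The atoms C2, C7, C9 and O6 then make up the four-membered ring of the product `O=[C:2]1[O:6][C@@H:9](CC2CCCC2)[C@@H:7]1Cl`, with the chlorine atom still on C7 and the cyclopentylmethyl group on C9.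

The saddle point and the minima on both sides of it were optimised at B3LYP-D3(BJ)/def2-SVP, and every other level is a single point on those geometries. What barrier does each level give? What reaction energy? And how far does each barrier stand from the one at the geometry's own level?

The level is B3LYP-D3(BJ)/def2-SVP in the gas phase and the energies are given in electronic energy, unless something else is named; a barrier is counted from the complex of the two partners. The geometry's own level has a barrier in electronic energy above the complex of the two partners at B3LYP-D3(BJ)/def2-SVP in the gas phase that comes to 18.4 kcal/mol. Changing the functional alone, the calculation arrives at a barrier in electronic energy above the complex of the two partners at PBE0-D3(BJ)/def2-SVP//B3LYP-D3(BJ)/def2-SVP in the gas phase that comes to 15.4 kcal/mol. Changing functional and basis set at once brings a barrier in electronic energy above the complex of the two partners at ωB97M-V/def2-TZVP//B3LYP-D3(BJ)/def2-SVP in the gas phase that comes to 20.6 kcal/mol. Another functional on that second basis set yields a barrier in electronic energy above the complex of the two partners at ωB97X-D/def2-TZVP//B3LYP-D3(BJ)/def2-SVP in the gas phase that comes to 21.1 kcal/mol. That same functional on a third basis set yields a barrier in electronic energy above the complex of the two partners at ωB97X-D/6-311+G(d,p)//B3LYP-D3(BJ)/def2-SVP in the gas phase that comes to 21.5 kcal/mol.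

The two ends of the path come next, in the same sequence of levels. The geometry's own level has a reaction energy of -31.3 kcal/mol in electronic energy between the minima at the two ends of the path at B3LYP-D3(BJ)/def2-SVP in the gas phase. The second level has a reaction energy of -40.1 kcal/mol in electronic energy between the minima at the two ends of the path at PBE0-D3(BJ)/def2-SVP//B3LYP-D3(BJ)/def2-SVP in the gas phase. The third brings a reaction energy of -34.2 kcal/mol in electronic energy between the minima at the two ends of the path at ωB97M-V/def2-TZVP//B3LYP-D3(BJ)/def2-SVP in the gas phase. The fourth brings a reaction energy of -33.9 kcal/mol in electronic energy between the minima at the two ends of the path at ωB97X-D/def2-TZVP//B3LYP-D3(BJ)/def2-SVP in the gas phase. The fifth yields a reaction energy of -34.2 kcal/mol in electronic energy between the minima at the two ends of the path at ωB97X-D/6-311+G(d,p)//B3LYP-D3(BJ)/def2-SVP in the gas phase.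

Now the distance of each barrier from the one at the geometry's own level, again in that sequence. For the change of functional alone, set against B3LYP-D3(BJ)/def2-SVP, PBE0-D3(BJ)/def2-SVP//B3LYP-D3(BJ)/def2-SVP lowers the barrier, counted from the complex of the two partners, by 3.1 kcal/mol, both in electronic energy in the gas phase. With the second basis set, set against B3LYP-D3(BJ)/def2-SVP, ωB97M-V/def2-TZVP//B3LYP-D3(BJ)/def2-SVP raises the barrier, counted from the complex of the two partners, by 2.2 kcal/mol, both in electronic energy in the gas phase. For the other functional on that basis set, set against B3LYP-D3(BJ)/def2-SVP, ωB97X-D/def2-TZVP//B3LYP-D3(BJ)/def2-SVP raises the barrier, counted from the complex of the two partners, by 2.7 kcal/mol, both in electronic energy in the gas phase. On the third basis set, finally, set against B3LYP-D3(BJ)/def2-SVP, ωB97X-D/6-311+G(d,p)//B3LYP-D3(BJ)/def2-SVP raises the barrier, counted from the complex of the two partners, by 3.1 kcal/mol, both in electronic energy in the gas phase.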